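I start any scheme by looking at what hangs on the reacting atoms, and here is this one as drawn: `CC[N+:3](=[CH2:5])[O-:6].N#CC[CH:1]=[CH2:7]>>CC[N:3]1[CH2:5][C@@H:1](CC#N)[CH2:7][O:6]1`. As drawn, from left to right, this step is a 1,3-dipolar cycloaddition of a nitrone to an alkene.

The nitrone, `CC[N+:3](=[CH2:5])[O-:6]`, has three reacting atoms in a row: C5, N3 and O6. C5 is a methylene end, carrying two hydrogens and nothing else. N3 stands in the middle, carries the formal positive charge and bears an ethyl group. O6 is the end oxygen, carries the formal negative charge and has no other substituent. The alkene, `N#CC[CH:1]=[CH2:7]`, brings two reacting atoms. C7 is a terminal methylene carbon with two hydrogens. C1 bears one hydrogen and a cyanomethyl group: a methylene carbon is bonded to C1, and the cyano group sits on that methylene carbon. The cyano group therefore stands one carbon away from the reacting atoms, and the ethyl group sits directly on one of them.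

Each partner has two different ends, and the drawing says which goes to which. The nitrone's carbon meets the substituted alkene carbon, and its oxygen meets the terminal alkene carbon. Two bonds form. C5-C1 is the new carbon-carbon bond, and O6-C7 is the new carbon-oxygen bond. C5-N3 drops to a single bond, and C1-C7 drops to a single bond. N3-O6 is drawn as a single bond on both sides of the arrow.

The product, `CC[N:3]1[CH2:5][C@@H:1](CC#N)[CH2:7][O:6]1`, is a saturated five-membered ring in which nitrogen and oxygen are bonded to each other. Going round it from the nitrogen, the atoms run N3, C5, C1, C7, O6 and back to N3. Both formal charges have gone from the drawing. The ethyl group stays on N3. C1 is now a ring carbon between C5 and C7, still carrying its hydrogen and the cyanomethyl group, and it is drawn with a defined configuration. The transition state of this step is exo, and in it the reacting atoms form a ring of five atoms.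

Energies are electronic, at B3LYP-D3(BJ)/def2-SVP in the gas phase, counted from the complex of the two partners; how far a bond has come means the share made of its change in Wiberg bond order between the path's two ends. This step's barrier is 18.1 kcal/mol and its reaction energy -19.8 kcal/mol. The saddle point has C5-C1 at 2.18 Å (bond order 0.40) and O6-C7 at 2.09 Å (bond order 0.37). 40%: so far, on the mean, the two forming bonds have come at the saddle point; over 415 steps of the class, computed alike, the median is 39%, and the middle eight tenths run from 30% to 42%: this step lies inside that span. Up to a reaction energy of -20.9 kcal/mol, their median, these steps make up the more downhill half, with saddle points at a median of 37%; the other half at 41%: in this class the bonds have come less far at the saddle points of the more downhill steps; this step is of the less downhill half. The 87 classes computed alike, cut in three by their median reaction energies: in the most downhill third (-107.9 kcal/mol to -31.5 kcal/mol) the classes' saddle points lie at a median of 27%, in the middle third at 39%, in the third at the uphill end (-9.5 kcal/mol to +39.7 kcal/mol) at 51%; this step's class, at -20.9 kcal/mol, is of the middle third; for related steps textbooks know this direction, the more downhill the earlier the saddle point, as the Hammond postulate. In this step's class the bonds have come within 9 points of the class's median in eight of ten or more of the steps: so much to allow for on a next step of the class; less far the more downhill that next step is.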